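A: The bonds to break in `C[C@H:2]1[C:1](=[O:4])[CH2:7][CH:6]=[C:5]1c1cc(F)cc(F)c1>>C/[CH:2]=[C:5](/c1cc(F)cc(F)c1)[CH:6]=[CH2:7].[C-:1]#[O+:4]` are C2-C1 and C7-C1, the two that hold the carbonyl carbon C1 in the ring.

B: And what gets made?

A: Nothing between atoms that were apart. Every other change is one of order between atoms already joined. C2-C5 rises to a double bond, and C6-C7 rises to a double bond. C5-C6 drops to a single bond.

B: What about C1-O4?

A: It is drawn double in the ketone and triple in carbon monoxide. C1 and O4 leave as one small molecule.

B: Walk me round the ring as drawn.

A: It has five members, in the order C1, C2, C5, C6, C7. C1 is the ketone carbon, and C5 and C6 are the alkene carbons. C2 and C7 each stand between C1 and the alkene, so both bonds that break lie at the carbonyl carbon.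

B: Where are the substituents?

A: C2 carries the methyl group and one hydrogen, and it is the one stereocentre of the ring. C5 carries the difluorophenyl group, C6 carries one hydrogen, and C7 is a methylene.

B: What remains once C1 and O4 are gone?

A: A chain of four carbons, C2, C5, C6 and C7, which is the diene `[CH2:7]=[CH:6]/[C:5](=[CH:2]\C)c1cc(F)cc(F)c1`. C7 is now a methylene end, and C5 still bears the aryl group. C2 is an alkene carbon with its methyl group, and it is a stereocentre no longer. As drawn, that methyl group stands trans to the aryl group across C2-C5.

B: Energies are electronic, at B3LYP-D3(BJ)/def2-SVP; the barrier is counted from the minimum at the reactant end of the path; each number in a solvent rests on single points at the gas-phase geometries and is set against the gas phase; 0.5 kcal/mol or less counts as about the same.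

A: For this loss of carbon monoxide the calculation finds a barrier of 57.5 kcal/mol in the gas phase.

B: Acetonitrile raises the barrier by 2.1 kcal/mol in the conductor-like model and raises it by 3.3 kcal/mol in SMD.

A: Toluene raises the barrier by 1.1 kcal/mol in the conductor-like model and raises it by 2.3 kcal/mol in SMD.

B: In the conductor-like model the barrier comes out 1.0 kcal/mol higher in acetonitrile than in toluene.

A: Charges are IAO charges.

B: The labelled atoms as drawn are the five ring atoms C1, C2, C5, C6 and C7 and the carbonyl oxygen O4, and the bonds that change at them are C2-C1, C7-C1, C2-C5, C6-C7, C5-C6 and C1-O4.

A: At the transition state the labelled atoms bear 0.40 e less charge, signs aside, than at the reactant end of the path. Of every 100 steps computed alike whose labelled atoms bear over 0.10 e less charge, signs aside, at the transition state, acetonitrile in the conductor-like model lowers the barrier in 31, leaves it about the same in 36 and raises it in 33: this step is one of the 33 with the higher barrier; in SMD acetonitrile raises this step's barrier.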